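What sits on the reacting atoms, before anything is computed? In `CC(=O)[N-:2]/[N+:7](C)=[N:3]/C1CC1.[CH:4]#[CH:6]>>CC(=O)[N:2]1[N:7](C)[N:3](C2CC2)[CH:4]=[CH:6]1`, N2 carries the negative charge and the acetyl group, N7 carries the positive charge and a methyl group, and N3 carries the cyclopropyl group. C4 and C6 each bear one hydrogen. Two bonds have to form, N3-C4 and N2-C6, and N3-N7 drops to a single bond. C4-C6 is drawn triple on the left and double on the right. The product as drawn holds a five-membered ring.

As drawn, from left to right, this step is a 1,3-dipolar cycloaddition of an azimine to an alkyne.

The saddle point and the minima on both sides were optimised at B3LYP-D3(BJ)/def2-SVP; each other level is a single point on those geometries. A sceptic has two questions here. How high is the barrier at the geometry's own level, and how far does the number differ at the other levels? Barriers are counted from the separated molecules; unless something else is named they are given in electronic energy, in the gas phase, at B3LYP-D3(BJ)/def2-SVP. For the first question, the calculation finds a 7.8 kcal/mol barrier in electronic energy above the separated molecules at B3LYP-D3(BJ)/def2-SVP in the gas phase.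

Now take away the dispersion term from that level. On the same geometries, the result is a 14.5 kcal/mol barrier in electronic energy above the separated molecules at B3LYP/def2-SVP//B3LYP-D3(BJ)/def2-SVP in the gas phase. What does a second functional give, with its own basis set? The answer is a 10.5 kcal/mol barrier in electronic energy above the separated molecules at PBE0-D3(BJ)/def2-TZVP//B3LYP-D3(BJ)/def2-SVP in the gas phase. A third functional still has to be asked, on two basis sets. On the first of them the computed value is a 10.5 kcal/mol barrier in electronic energy above the separated molecules at ωB97X-D/def2-SVP//B3LYP-D3(BJ)/def2-SVP in the gas phase. The second brings a 13.7 kcal/mol barrier in electronic energy above the separated molecules at ωB97X-D/6-311+G(d,p)//B3LYP-D3(BJ)/def2-SVP in the gas phase.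

And the whole step, from the separate molecules to the ring? The geometry's own level has a -66.5 kcal/mol reaction energy in electronic energy between the separate, relaxed molecules of the two sides at B3LYP-D3(BJ)/def2-SVP in the gas phase. With the dispersion term gone, the figure is a -60.0 kcal/mol reaction energy in electronic energy between the separate, relaxed molecules of the two sides at B3LYP/def2-SVP//B3LYP-D3(BJ)/def2-SVP in the gas phase. The second functional gives a -67.2 kcal/mol reaction energy in electronic energy between the separate, relaxed molecules of the two sides at PBE0-D3(BJ)/def2-TZVP//B3LYP-D3(BJ)/def2-SVP in the gas phase. The third, in the same order of basis sets, gives a -74.0 kcal/mol reaction energy in electronic energy between the separate, relaxed molecules of the two sides at ωB97X-D/def2-SVP//B3LYP-D3(BJ)/def2-SVP in the gas phase. Then comes a -65.8 kcal/mol reaction energy in electronic energy between the separate, relaxed molecules of the two sides at ωB97X-D/6-311+G(d,p)//B3LYP-D3(BJ)/def2-SVP in the gas phase.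

How large is each gap in the barrier, exactly, once it is counted against the geometry's own level? As for the dispersion term, at B3LYP-D3(BJ)/def2-SVP, in electronic energy, the D3(BJ) dispersion term lowers the barrier, counted from the separated molecules, by 6.7 kcal/mol. For the second functional, going from B3LYP-D3(BJ)/def2-SVP to PBE0-D3(BJ)/def2-TZVP//B3LYP-D3(BJ)/def2-SVP, in electronic energy in the gas phase, raises the barrier, counted from the separated molecules, by 2.7 kcal/mol. Two shifts remain, both for the third functional. On its first basis set, going from B3LYP-D3(BJ)/def2-SVP to ωB97X-D/def2-SVP//B3LYP-D3(BJ)/def2-SVP, in electronic energy in the gas phase, raises the barrier, counted from the separated molecules, by 2.7 kcal/mol. Finally, going from B3LYP-D3(BJ)/def2-SVP to ωB97X-D/6-311+G(d,p)//B3LYP-D3(BJ)/def2-SVP, in electronic energy in the gas phase, raises the barrier, counted from the separated molecules, by 5.9 kcal/mol.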